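Question: what does exchanging the fluoro group for the difluoromethyl group on the aldehyde do to the barrier of its ring-forming step with `[O:2]=[C:4]=[CH:5][C:6](=[O:3])Oc1ccccc1`?

Both aldehydes, `[O:9]=[CH:8]CF` and `[O:9]=[CH:8]CC(F)F`, carry the changed group on the carbon side of C8, and neither group stands on a reacting atom. In the fluoro member, the carbon next to C8 bears a fluorine directly. In the difluoromethyl member, that carbon is a methylene, and the difluoromethyl group stands on it. The partner is identical in both: O3 of its ester carbonyl has to bond to C8, and O9 of the aldehyde has to bond to C4.

From these structures the forecaster reasoned that electron withdrawal would make C8 a stronger electrophile toward O3 but would make O9 a weaker donor toward C4. It expected the loss at O9 to outweigh the gain at C8. The forecaster reasoned that two fluorines should withdraw more strongly than one. It expected the intervening methylene to damp the effect. The forecaster concluded that the fluoro member would have the lower barrier.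

The level is ωB97M-V/def2-TZVP//B3LYP-D3(BJ)/def2-SVP in the gas phase and the energies are given in electronic energy, unless something else is named; a barrier is counted from the separated molecules. On the direction of the effect: the blind forecast that the fluoro member would have the lower barrier does not hold: the barrier in electronic energy above the separated molecules at ωB97M-V/def2-TZVP//B3LYP-D3(BJ)/def2-SVP in the gas phase for the difluoromethyl member, 2.3 kcal/mol, is lower than that for the fluoro member, 4.3 kcal/mol. The blind forecast of 1.2 kcal/mol for the gap by which the fluoro member would lie below the other, both barriers taken in electronic energy above the separated molecules at ωB97M-V/def2-TZVP//B3LYP-D3(BJ)/def2-SVP in the gas phase, came out 3.2 kcal/mol too large. Between the two members, the barrier in electronic energy above the separated molecules at ωB97M-V/def2-TZVP//B3LYP-D3(BJ)/def2-SVP in the gas phase of the fluoro member lies 2.0 kcal/mol above that of the difluoromethyl member.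

Next come the transition states. The aldehyde supplies C8 and O9, so the bonds to ask about are O3-C8 and C4-O9, which both form in this step. The charges are IAO charges and the bond orders are of Wiberg's kind, in the IAO basis, at B3LYP-D3(BJ)/def2-SVP. For these bonds and their carbon atoms, the two members are about the same in the share of its change in bond order that O3-C8 has made, the share of its change in bond order that C4-O9 has made, the charge on C4 and the charge on C8, all at the transition state. As for the position on the path, the transition state is early in both members.

The two oxygens that enter these bonds remain. The fluoro member has O3 with a charge of -0.46 e at the transition state of the fluoro member and O9 with a charge of -0.38 e. The difluoromethyl member has O3 with a charge of -0.48 e at the transition state of the difluoromethyl member and O9 with a charge of -0.36 e.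

The step ends in the products `O=C1C=C(Oc2ccccc2)O[C@@H](CF)O1` and `O=C1C=C(Oc2ccccc2)O[C@@H](CC(F)F)O1`, each drawn with a six-membered ring. For these two end points, the reaction energy in electronic energy between the separate, relaxed molecules of the two sides at ωB97M-V/def2-TZVP//B3LYP-D3(BJ)/def2-SVP in the gas phase for the difluoromethyl member, -22.9 kcal/mol, is lower than that for the fluoro member, -20.1 kcal/mol. Last comes the pair of barriers at the level of the geometry optimisation, where the barrier in electronic energy above the separated molecules at B3LYP-D3(BJ)/def2-SVP in the gas phase for the difluoromethyl member, -3.4 kcal/mol, is lower than that for the fluoro member, -0.7 kcal/mol.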